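`C[C:6]1(C)[O:9][CH:3]=[C:8]1c1ccc(Br)cc1>>C[C:6](C)=[C:8](c1ccc(Br)cc1)[CH:3]=[O:9]`

`CCC(=O)[C:8]1=[CH:3][O:9][C:6]1(C)C>>CCC(=O)[C:8]([CH:3]=[O:9])=[C:6](C)C`

The two reactions drawn here belong to one class: read from left to right, each is a four-electron ring opening of a 2H-oxete.

One group is all that differs: on C8 the 4-bromophenyl member carries a 4-bromophenyl ring, and the propanoyl member carries a propanoyl group, joined through its carbonyl carbon. The rest of the drawing is shared. Each molecule is a four-membered ring of C6, O9, C3 and C8, with oxygen as its one heteroatom. C6 bears two methyl groups, C3 bears one hydrogen, and C3-C8 is the ring's double bond. In both reactions O9-C6 breaks and the ring opens, and no bond forms between atoms that were unconnected. O9-C3 rises to a double bond. C8-C6 rises to a double bond. C3-C8 drops to a single bond. The changed group sits directly on C8, an atom that is not an end of the breaking bond. C8 is next to C6, the carbon at the breaking bond, and next to C3, the carbon that stays bonded to O9. Both products are open chains with an aldehyde at C3 and two methyl groups on C6. The 4-bromophenyl member ends with its ring on C8, and the propanoyl member ends with a ketone carbonyl on C8.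

At 1.0 kcal/mol or less a gap counts as too close to call; no structure is optimised anew in the solvent model: the geometries are the gas-phase ones; the numbers compared are electronic energies at B3LYP-D3(BJ)/def2-SVP; for either member a barrier is the height above the reactant at its lowest located minimum.

In the gas phase one finds a barrier of 24.4 kcal/mol for the 4-bromophenyl member and of 19.7 kcal/mol for the propanoyl member, a gap of 4.7 kcal/mol with the propanoyl member as the lower.

In a conductor-like polarizable continuum model of toluene the calculation gives 23.3 kcal/mol for the 4-bromophenyl member and 18.7 kcal/mol for the propanoyl member, a gap of 4.6 kcal/mol with the propanoyl member as the lower.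

Set against the gas phase, the conductor-like model of toluene moves the 4-bromophenyl member's barrier by -1.1 kcal/mol and the propanoyl member's by -1.0 kcal/mol; the gap between the two, counted as the propanoyl member's barrier less the 4-bromophenyl member's, changes from -4.7 kcal/mol to -4.6 kcal/mol, by 0.1 kcal/mol.

Across 368 counted pairs of 264 reactions in this class, the median size of a barrier's move is 1.0 kcal/mol, that of a gap's move 0.2 kcal/mol; 0.5 kcal/mol or less is the move of eight gaps in ten; among the 296 pairs with a called gap in the gas phase the order is the same in the conductor-like model of toluene for 289, the other way round for none and too close to call for 7; this pair is among those counted.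

Turning to a further pair of the class, the gap in the gas phase stands for the gap in the conductor-like model of toluene, give or take 0.5 kcal/mol in eight cases of ten; against a gap's 0.2 kcal/mol, a barrier's own median move is 1.0 kcal/mol: twice as much or more; these numbers are on the change of medium alone, not on how true the continuum model is.

Here the gap moves by 0.1 kcal/mol, which is within the allowance of 0.5 kcal/mol; the pair's order holds: the propanoyl member has the lower barrier in the gas phase and in the conductor-like model of toluene.

How often such an estimate holds was counted on some computed cases of the class; for further cases it may hold less often.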